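The step as drawn: `c1(NC(/[CH:7]=[CH:6]/c2cccnc2)=O)ccc(cc1)CN1C(c2c(cccc2)C1=O)=O.[CH:3]1=[CH:2][CH:9]=[CH:8]C1>>[CH:9]1=[CH:2][C@H:3]2C[C@@H:8]1[C@H:7]([C@@H:6]2c1cccnc1)C(Nc1ccc(CN2C(c3ccccc3C2=O)=O)cc1)=O`.

The forecaster reasoned that the cyclopentadiene would be very reactive because its ends were locked close together.

I read the drawing next. C7 carries the amide carbonyl. C6 carries the pyridine ring. C3 and C8 are the ends of the diene, with C2 and C9 between them. Two bonds form: C6-C3 and C7-C8. In the product a methylene carbon bridges C3 and C8. C2-C9 turns into a double bond. C7-C6 falls to a single bond. So do C3-C2 and C9-C8.

Back to the forecaster, and to the height of the barrier. It thought the amide would be a modest acceptor, since its nitrogen lone pair would compete with the alkene for the carbonyl group. The forecaster expected the ring on C6 to give up part of its conjugation on pyramidalisation. The electron-poor pyridine should help the polarity a little. The forecaster judged the alkene less reactive than a simple acrylate all the same. The forecaster reasoned that the attraction in the bound pair would be largely lost at the saddle point. It argued that this would raise the barrier above one counted from separated partners.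

Which forming bond would be shorter? The forecaster reasoned that the carbonyl group would polarise the alkene and make C6 the more electrophilic carbon. That should favour earlier bonding at C6. The forecaster thought the ring on C6 and the carbonyl beside C7 might pull the other way. It judged the pyridine a weak donor here. The forecaster concluded that C6-C3 would be the shorter forming bond and C7-C8 the longer one.

I commit to those expectations and turn to the calculation.

As drawn, the step is a Diels-Alder reaction.

The origin of the structures and energies is OrbMol v2, a neural network potential. The potential aims to copy ωB97M-V with def2-TZVPD. A small network taught on similar steps at the potential's target DFT level corrected both geometries and energies.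

The scale is gas-phase electronic energy, from the partners' complex.

The climb comes out as a 19.9 kcal/mol barrier. The barrier is counted from a single conformer and arrangement of the partners, and a lower one may exist.

The blind forecast of 21.0 kcal/mol for the barrier proved 1.1 kcal/mol too high.

The step also carries a -19.3 kcal/mol reaction energy between the minima at either end.

Now the bonds themselves. GFN2-xTB provided charges and Wiberg bond orders.

The forming bonds show a bond order of 0.35 for C6-C3 in the transition structure and a bond order of 0.30 for C7-C8. The alkene bond shows a bond order of 1.43 for C7-C6. The diene bonds show a bond order of 1.45 for C3-C2, a bond order of 1.41 for C2-C9 and a bond order of 1.47 for C9-C8.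

Last, the lengths. For the new bonds I note C6-C3 at 1.57 Å at the path's product end and a C7-C8 distance of 1.57 Å at the path's end.

Against these I set a C6-C3 distance of 2.14 Å in the transition state.

The guess of 2.14 Å for C6-C3 was right to the printed digit.

The partner bond comes in at a C7-C8 distance of 2.25 Å at the saddle point.

The guess of 2.30 Å for C7-C8 proved 0.05 Å too long. The carbonyl group on the alkene lies under the diene (endo), and the other approach is not told here.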